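`C[CH2:6][N:9]=O.N/[N:1]=[CH:5]/N`

The groups can be read off the drawing. One molecule is nitrosoethane: its nitrogen N9 carries a doubly bonded oxygen and the methylene carbon C6 of an ethyl group, and C6 bears a methyl group and two hydrogens. The other molecule has a double bond between C5 and N1, with an amino group on each of these two atoms and a hydrogen on C5 as well. The reaction as drawn is `C[CH2:6][N:9]=O.N/[N:1]=[CH:5]/N>>C[CH2:6][N:1](N)[CH:5](N)[N:9]=O`. The bonds that change in this step: two carbon-nitrogen bonds form, a carbon-nitrogen bond breaks and a carbon-nitrogen double bond becomes a single bond; the members of its class, steps that start from two molecules, drawn from a public data set and recomputed here, share this pattern. Membership goes by the changing bonds and by which of them share an atom, not by what else the molecules bear; the largest member has 10 non-hydrogen atoms.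

Here C6 is the carbon that exchanges one nitrogen for another: C6-N9 breaks and C6-N1 forms. N9 does not stay without a carbon partner, as N9-C5 forms in the same step. C5-N1 drops to a single bond. The reacting atoms are C6, N9, C5 and N1, and at the saddle point they form a ring of four atoms. The two molecules end up as one open chain, with the ethyl group on N1 and the nitroso group on C5. N1 now bears three single bonds, to C6, to C5 and to the nitrogen of its amino group. C5 now bears N9 in addition to N1, its amino group and its hydrogen. N9 now has C5 as its carbon partner where it had C6.

In this class two molecules meet at the saddle point; level, geometries and harmonic frequencies: B3LYP-D3(BJ)/def2-SVP; ideal gases, 298.15 K, 1 atm each; barriers count from the separated molecules. Zero-point energy, thermal enthalpy and entropy all change on the way up; the first two changes, and minus the temperature times the third, make the electronic barrier a free energy of activation. The electronic barrier of this step, 42.9 kcal/mol, becomes 56.7 kcal/mol in free energy: the correction amounts to +13.8 kcal/mol. By itself the entropy term is +13.5 kcal/mol: two molecules that moved freely are one unit at the saddle point, and that motion is now vibration. 102 steps counted for the class: a median correction of +13.9 kcal/mol, four in five between +12.0 kcal/mol and +15.1 kcal/mol; this step's correction lies inside that range. For a further step of the class: its electronic barrier plus 13.9 kcal/mol, margin 1.9 kcal/mol: enough in at least four of five counted steps. Here: 56.8 kcal/mol by the sum, 56.7 kcal/mol by the calculation: 0.1 kcal/mol apart, inside the margin. On the same geometries the more reliable ωB97M-V/def2-TZVP gives this step an electronic barrier of 55.8 kcal/mol.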